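The bonds that have to be made and broken carry their atom labels in the reaction as drawn: `C[S:3]C.Fc1c(F)c(F)c([C:8](=[O:2])[O:7][OH:4])c(F)c1F>>C[S:3](C)=[O:4].Fc1c(F)c(F)c([C:8]([OH:2])=[O:7])c(F)c1F`. S3-O4 forms, and H4-O2 forms. O4-H4 breaks, and O4-O7 breaks. Two further bonds change without forming or breaking: O7-C8 rises to a double bond, and C8-O2 drops to a single bond.

As drawn, from left to right, this step is an oxidation of a sulfide or thiophene at sulfur by a peracid.

What are the two partners? One is dimethyl sulfide, `C[S:3]C`. Its sulfur, S3, is bonded to two methyl groups and to nothing else. The other is pentafluoroperbenzoic acid, `[O:2]=[C:8]([O:7][OH:4])c1c(F)c(F)c(F)c(F)c1F`. Its peracid group begins at C8, which holds O2 by a double bond and O7 by a single bond. O7 is bonded to O4, and O4 bears H4.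

What stands next to the reacting atoms? At S3 there are the two methyl carbons, and each of them carries three hydrogens. At C8 there is the six-membered aromatic carbon ring, joined through one ring carbon. Each of the other five ring carbons bears a fluorine atom, and two of these fluorine-bearing carbons are the direct neighbours of the carbon that bears C8. The ring therefore holds no hydrogen, and H4 is the one hydrogen atom of this partner.

Where does each reacting atom end up? O4 ends on S3, and the product is dimethyl sulfoxide, `C[S:3](C)=[O:4]`, with S3 still holding its two methyl groups. The rest of the peracid becomes pentafluorobenzoic acid, `[O:7]=[C:8]([OH:2])c1c(F)c(F)c(F)c(F)c1F`. H4 ends on O2, so O2 is now the hydroxyl oxygen of the acid. O7 stays on C8 and is now the carbonyl oxygen. The two oxygens on C8 have thus exchanged their drawn roles.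

What stays untouched? The methyl groups, the ring and its five fluorine atoms appear unchanged on the product side, and the bond from C8 to the ring stands on neither side of the list of changes. All six bond changes named above belong to the same step.

How far a bond has come means the share that it has made of its change in Wiberg bond order between the path's two ends; energies are electronic, at B3LYP-D3(BJ)/def2-SVP, in the gas phase, counted from the complex of the two partners. 10.8 kcal/mol is the barrier, -46.0 kcal/mol the reaction energy. The saddle point in numbers: S3-O4 2.20 Å (bond order 0.41), H4-O2 1.76 Å (bond order 0.10), O4-H4 1.00 Å (bond order 0.75) and O4-O7 1.78 Å (bond order 0.54). The 74 steps of its class, computed alike, have a median of 26% for how far the four forming and breaking bonds have come at the saddle point, and eight of ten lie between 22% and 32%; here it is 23% on the mean: this step lies at the lower edge of that span, within a point of its end. These steps split at their median reaction energy, -41.7 kcal/mol: the more downhill half has its saddle points at a median of 24%, the other half at 28%: in this class the bonds have come less far at the saddle points of the more downhill steps; this step is of the more downhill half. Three classes, computed alike and ordered by their median reaction energies, each with that median and, behind it, the median of how far the bonds have come at its saddle points: this step's own class, 74 steps: -41.7 kcal/mol, 26%; 327 steps of the kind a retro-Diels-Alder loss of dinitrogen from a 3,6-dihydropyridazine to a diene: -31.5 kcal/mol, 39%; 68 steps of the kind an ester pyrolysis (syn elimination of an acid from a carboxylic or carbonic ester): +9.2 kcal/mol, 53%. Eight of ten or more of the steps of this step's class keep within 6 points of its median; allow for as much on a next step of the class; less far the more downhill that next step is. A basis as small as def2-SVP describes oxidised sulfur poorly. This step's reaction energy is better taken from ωB97M-V/def2-TZVP, which on the same geometries gives -56.8 kcal/mol. At ωB97M-V/def2-TZVP the median reaction energy for this step's class would be about -52 kcal/mol in place of -41.7 kcal/mol.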